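As drawn in `CC(C)[C:3]([C:2](C)=[O:10])=[C:9]=[O:7].[CH2:1]=[O:4]>>CC(C)[C:3]1=[C:2](C)[O:10][CH2:1][O:4][C:9]1=[O:7]`, the reacting atom C9 is the ketene carbon, double-bonded to O7 and to C3, and C3 bears an isopropyl group; the other reacting atom of this molecule, O10, is the oxygen of an acetyl group whose carbon C2 is also joined to C3 and bears a methyl group. The step drawn here, read from left to right, is a [4+2] cycloaddition of an alpha-oxoketene with a carbonyl compound to a 1,3-dioxin-4-one. The alpha-oxoketene `C[C:2](=[O:10])[C:3](=[C:9]=[O:7])C(C)C` presents a four-atom chain, O10, C2, C3 and C9, linked by a double bond, a single bond and a double bond. The carbonyl compound is formaldehyde, `[CH2:1]=[O:4]`, with C1 a methylene end carrying two hydrogens and O4 its oxygen. Two bonds form: O10-C1 and C9-O4. Within the chain, O10-C2 drops to a single bond, C2-C3 rises to a double bond and C3-C9 drops to a single bond; in the formaldehyde unit, C1-O4 drops to a single bond. New in `C[C:2]1=[C:3](C(C)C)[C:9](=[O:7])[O:4][CH2:1][O:10]1` is a six-membered ring of C3, C2, O10, C1, O4 and C9: C1 now bears two ring oxygens, C2 bears O10 on the ring double bond, and C9 bears O4 as the carbon of a cyclic ester group.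

In this class two molecules meet at the saddle point; level, geometries and harmonic frequencies: B3LYP-D3(BJ)/def2-SVP; ideal gases, 298.15 K, 1 atm each; barriers count from the separated molecules. Zero-point energy, thermal enthalpy and entropy all change on the way up; the first two changes, and minus the temperature times the third, make the electronic barrier a free energy of activation. +14.7 kcal/mol: that is the correction of this step, whose barrier is 3.2 kcal/mol in electronic energy and 17.9 kcal/mol in free energy. At the saddle point the two partners travel and tumble as one body; the free motion that is lost shows in the entropy term, +13.4 kcal/mol by itself. 86 steps of the class are counted: their median correction is +15.0 kcal/mol, and four of five run from +13.9 kcal/mol to +16.1 kcal/mol; this step's correction lies inside that range. To estimate a further step of this class, add 15.0 kcal/mol to its electronic barrier and expect to be within 1.1 kcal/mol, as for at least four in five counted steps. Here: 18.2 kcal/mol by the sum, 17.9 kcal/mol by the calculation: 0.3 kcal/mol apart, inside the margin.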